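Among the bonds to account for in `c1(OC[CH:9]=[CH2:4])[c:1]c2c(cc1)[C@@H]1Oc3c([C@@H]1CO2)ccc1c3cc(o1)C(C)=C>>[c:1]12c(OC[C@H:9]1[CH2:4])ccc1c2OC[C@@H]2[C@H]1Oc1c2ccc2oc(C(C)=C)cc21`, C9-C1 forms and C4-C9 becomes a single bond; the drawn structures show no bond broken outright. The reaction is a five-membered ring closure by an aryl radical on an allyl group.

What sits on the reacting atoms? C1 is a carbon of the benzene ring and carries the unpaired electron. Its two ring neighbours each bear an oxygen: one is the oxygen of the allyl ether, the other belongs to the fused framework. C9 is the inner alkene carbon, joined to the methylene group on that ether oxygen. C4 is the terminal methylene carbon, and in the product it carries the unpaired electron.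

What has to be known next? How far apart do C9 and C1 stand at the saddle point, and how long is C4-C9 in that same structure? The optimised saddle point shows a C9-C1 length of 2.35 Å in the transition structure, beside C4-C9 of length 1.34 Å at the saddle. What are those lengths to be measured against? The neighbouring structures supply the yardstick: a C4-C9 distance of 1.32 Å at the reactant end of the path, then a C4-C9 distance of 1.48 Å in the path's last minimum and a C9-C1 distance of 1.52 Å at the path's product end.

Lengths alone give no energy, and an energy means little until its terms are stated. Here they are: barriers start from the minimum at the start of the path, as gas-phase electronic energy. The energies and coordinates were produced by OrbMol v2, a neural network potential. How high is the climb? This step has a barrier of 2.0 kcal/mol. And where does the step finish? The calculation assigns it a -35.5 kcal/mol reaction energy from one end of the path to the other. The path began from a single starting conformer. The potential imitates ωB97M-V in def2-TZVPD.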